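I start with what the forecaster could see. It had the structures, the bonds that change, the level and the medium. It had no number from the calculation, neither an energy nor a length. So I stay with the drawings for now.

Partner A is `[H]/[N:6]=[N:3]\[H]`, which bears H3, N3, H6 and N6, and partner B is `[O:7]=[CH:2]O`, which bears C2 and O7. In partner A, H3 is bonded to N3, H6 is bonded to N6, and a double bond joins the two nitrogens. In partner B, C2 carries a hydroxyl group and a double bond joins it to O7. Now I follow the atoms. H3 has to leave N3 and H6 has to leave N6, so two bonds break. C2-H3 forms and O7-H6 forms, so two bonds form. The reacting atoms C2, O7, H6, N6, N3 and H3 make a ring of six atoms at the transition state. C2-O7 drops to a single bond. N3 and N6 leave as dinitrogen, with a triple bond between them. The other product has two hydroxyl groups on C2.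

Here the reasoning of the forecaster begins. It reasoned that the formation of dinitrogen should pull the barrier below what two separate hydrogen transfers would cost. It thought the hydroxyl group on C2 would donate into the carbonyl and push the barrier up. It guessed a single figure for the barrier above the complex of the two partners. The forecaster reasoned that the oxygen end should be basic and should take H6 readily as a proton. It thought the landing of H3 on C2 would be the harder part. It expected N6-H6 to be stretched and O7-H6 to be shortened at the saddle point. It guessed a length for each of these two bonds. It judged that neither bond would be near its starting or final value. It assumed that the two partial bonds would be of similar length. It concluded that the transition state should be central.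

Now the calculation. Unless something else is named, an energy here is an electronic energy at ωB97M-V/def2-TZVP on geometries from B3LYP-D3(BJ)/def2-SVP in the gas phase, and a barrier is counted from the complex of the two partners.

I begin with the orbitals of the two partners. Partner A offers the HOMO of partner A at -6.6 eV at B3LYP-D3(BJ)/def2-SVP and the LUMO of partner A at -1.5 eV at B3LYP-D3(BJ)/def2-SVP. Partner B offers the HOMO of partner B at -7.9 eV at B3LYP-D3(BJ)/def2-SVP and the LUMO of partner B at -0.1 eV at B3LYP-D3(BJ)/def2-SVP. The gap from the HOMO of partner A to the LUMO of partner B at B3LYP-D3(BJ)/def2-SVP, 6.5 eV, and the gap from the HOMO of partner B to the LUMO of partner A at B3LYP-D3(BJ)/def2-SVP, 6.4 eV, are about the same.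

Then the climb. The opening figure is a barrier of 7.4 kcal/mol in electronic energy above the separated molecules at B3LYP-D3(BJ)/def2-SVP in the gas phase. The figure I came for is a barrier of 18.9 kcal/mol in electronic energy above the complex of the two partners at ωB97M-V/def2-TZVP//B3LYP-D3(BJ)/def2-SVP in the gas phase. The blind forecast of 24.0 kcal/mol for the barrier in electronic energy above the complex of the two partners at ωB97M-V/def2-TZVP//B3LYP-D3(BJ)/def2-SVP in the gas phase lies 5.1 kcal/mol over the calculated value.

Next I ask what each partner pays to reach that shape. The electronic distortion energy of partner A at B3LYP-D3(BJ)/def2-SVP in the gas phase, 16.5 kcal/mol, and that of partner B, 15.8 kcal/mol, are about the same. Against that stands an electronic interaction energy of -24.8 kcal/mol between the two distorted partners at the transition state at B3LYP-D3(BJ)/def2-SVP in the gas phase. The step closes with a -51.6 kcal/mol reaction energy in electronic energy between the minima at the two ends of the path at ωB97M-V/def2-TZVP//B3LYP-D3(BJ)/def2-SVP in the gas phase.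

Now the structure at the top. It carries a single imaginary frequency of 1251i cm-1, and the path runs in one stage.

I go to the lengths, one bond at a time. For O7-H6 I have O7-H6 at 0.97 Å at the product end of the path and O7-H6 at 1.33 Å at the transition state. The forecast of 1.20 Å for O7-H6 is 0.13 Å shorter than the calculated value.

Then the bond that H6 leaves. For N6-H6 I have N6-H6 at 1.05 Å at the reactant end of the path and N6-H6 at 1.18 Å at the transition state. The forecast of 1.30 Å for N6-H6 is 0.12 Å longer than the calculated value.

H3 comes next. Its two bonds stand at C2-H3 at 1.52 Å and N3-H3 at 1.21 Å.

Lengths leave one question open: how far has each bond come? I need bond orders for that. The charges are IAO charges and the bond orders are of Wiberg's kind, in the IAO basis, at B3LYP-D3(BJ)/def2-SVP.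

I take the two bonds that form. The bond order of C2-H3 at the transition state, 0.29, and that of O7-H6, 0.31, are about the same. I take the two bonds that break. The bond order of N3-H3 at the transition state, 0.61, and that of N6-H6, 0.58, are about the same. The remaining pair shows an N3-N6 bond order of 2.27 at the transition state and a C2-O7 bond order of 1.44.

Charge crosses between the partners as well. Partner A has given up 0.18 e of charge at the transition state, and partner B has taken up 0.18 e of charge at the transition state.

Last comes the share of each change. C2-H3 stands at 32% of its change in bond order at the transition state, and N3-H3 stands at 31% of its change in bond order. O7-H6 stands at 35% of its change in bond order, and N6-H6 stands at 35% of its change in bond order. At the transition state, N6-H6 and O7-H6 are about equally far along. The four forming and breaking bonds have made 33% of their change in bond order on average at the transition state. The blind forecast that the transition state would be central does not hold: the transition state is early.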